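`COC[NH2+:7][BH3-:8].C1CC1[N:1]=[CH2:9]`

A methoxymethyl group sits on N7 and a cyclopropyl group sits on N1 in `COC[NH2+:7][BH3-:8].C1CC1[N:1]=[CH2:9]>>COC[NH:7][BH2:8].C1CC1[NH:1][CH3:9]`. The step drawn here, read from left to right, is a transfer of two hydrogens from an amine borane to an imine. The amine borane `[BH3-:8][NH2+:7]COC` is drawn with a positive formal charge on N7 and a negative formal charge on B8, and these two atoms are bonded to each other. Beside the methoxymethyl group and B8, N7 bears two hydrogens, H7 among them. B8 bears three hydrogens, H8 among them. The imine `[CH2:9]=[N:1]C1CC1` has a double bond between N1 and C9. C9 is a methylene end, while N1 bears the cyclopropyl ring of three carbons and has no hydrogen of its own. Two bonds break, H7-N7 and B8-H8, and two bonds form, H7-N1 and H8-C9. C9-N1 drops to a single bond. In `[BH2:8][NH:7]COC`, N7 bears one hydrogen, B8 bears two, and neither atom carries a formal charge. In the new amine `[CH3:9][NH:1]C1CC1`, N1 bears the former H7, and C9 is a methyl group with the former H8 as its new hydrogen. Measured from the separated molecules, the two barriers share one level, B3LYP-D3(BJ)/def2-SVP in the gas phase, which also gave geometries and harmonic frequencies; in this class two molecules meet at the saddle point. The zero-point energy is the vibrational energy left at absolute zero; the saddle point's share less the starting point's is added to the electronic barrier. This step's barrier goes from 7.5 kcal/mol in electronic energy to 6.3 kcal/mol with zero-point energy: by -1.2 kcal/mol. Four in five corrections among 113 counted steps of this class fall between -1.9 kcal/mol and -0.8 kcal/mol; the median is -1.4 kcal/mol; the step told here lies inside that range. On a further step of the class take 1.4 kcal/mol off the electronic barrier and keep a margin of 0.6 kcal/mol: that held in at least four of five counted steps. For this step the median correction gives 6.1 kcal/mol, the computed barrier 6.3 kcal/mol: a gap of 0.2 kcal/mol, inside the margin. This step's electronic barrier is better taken from ωB97M-V/def2-TZVP, which on the same geometries gives 15.8 kcal/mol.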